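The ring in which the bonds change is the four-membered carbon ring of `O[C@@H]1CC[C@@H]1O`, and the reaction as drawn is `O[C@H:9]1[CH2:4][CH2:1][C@H:2]1O>>O[CH:2]=[CH2:1].O[CH:9]=[CH2:4]`. Sorted by what happens to the bonds, this step stands with steps that start from one molecule, from two public data sets, recomputed at one level, in which likewise two carbon-carbon bonds break and two carbon-carbon single bonds become double bonds. In the steps of one class the same bonds change and the same ones share an atom; the members have at most 10 non-hydrogen atoms. The reactant is a cyclobutanediol, a saturated ring of four carbon atoms, with C9, C4, C1 and C2 in that sequence round the ring. C9 and C2 are neighbours, and each bears one hydroxyl group and one hydrogen. C4 and C1 are methylene carbons, each bearing two hydrogens. C9 and C2 are stereocentres, drawn with a defined configuration. The ring has four carbon-carbon bonds, and the step changes all of them. The opposite bonds C9-C2 and C4-C1 break in the same step. The other pair, C9-C4 and C1-C2, each rises to a double bond. The products are two molecules of ethenol, one containing C2 and C1, the other C9 and C4. In each, the new double bond joins a carbon bearing a hydroxyl group and one hydrogen, C2 or C9, to a methylene end, C1 or C4, and neither C2 nor C9 is a stereocentre any longer. The two barriers told here count from the minimum at the reactant end of the path; in this class one molecule passes through the saddle point; all at B3LYP-D3(BJ)/def2-SVP in the gas phase, the geometries and harmonic frequencies too. The energy that vibrations keep at absolute zero, the zero-point energy, differs between starting point and saddle point: that difference is added to the electronic barrier. The electronic barrier of this step, 90.8 kcal/mol, becomes 86.5 kcal/mol with zero-point energy: the correction amounts to -4.3 kcal/mol. In the 63 steps counted for this class the median correction is -3.1 kcal/mol, four in five from -4.4 kcal/mol to -2.0 kcal/mol; this step's correction lies inside that range. Taking 3.1 kcal/mol off the electronic barrier of each of these steps gave the one with zero-point energy to within 1.3 kcal/mol in at least four cases in five: the margin to keep. 90.8 kcal/mol less 3.1 kcal/mol leaves 87.7 kcal/mol; computed: 86.5 kcal/mol; the gap, 1.2 kcal/mol, lies inside the margin.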